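`OC[C@@H:8]1[O:2][CH2:13][CH2:16][CH2:10]1>>[CH3:13][CH:16]=[CH2:10].OC[CH:8]=[O:2]` is the first reaction. O2 is the ring oxygen of a saturated ring of five atoms, a tetrahydrofuran, and it is an ether oxygen with C8 and C13 as its neighbours. C8 is the ring carbon that bears a hydroxymethyl group; it is a methine carbon bonded to O2, to C10 and to the carbon of that side chain. C13 is a ring methylene bonded to O2 and to C16. C16 is the ring methylene in the middle of the carbon stretch, bonded to C13 and to C10, and H16 is one of the hydrogens on it. C10 is the remaining ring methylene, bonded to C16 and to C8.

On the way to the products, C8-C10 breaks and C13-O2 breaks, which takes the ring apart. C16-H16 breaks and C13-H16 forms, so H16 ends on C13, now a methyl carbon. C10-C16 rises to a double bond, which gives the alkene end of propene. C8-O2 rises to a double bond, and C8 becomes the aldehyde carbon of hydroxyacetaldehyde. The hydroxyl group and the carbon that bears it carry no label and appear unchanged in the aldehyde. The drawn stereocentre at C8 is gone at the end.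

`C=[C:12]([N:3]=[CH2:9])[O:7][CH2:6][CH3:5]>>[O:7]=[CH2:6].C=[C:12]=[N:3][CH2:9][CH3:5]` is the second reaction. Its reactant is an open chain, with no ring anywhere in the drawing. C12 is an alkene carbon that bears an unlabelled terminal methylene and is bonded to N3 and to O7. N3 is an imine nitrogen, joined by a single bond to C12 and by a double bond to C9. C9 is the terminal methylene of that imine. O7 is an ether oxygen between C12 and C6. C6 is the methylene of an ethoxy group, and C5 is the methyl carbon of the same group.

Here C12-O7 breaks and C6-C5 breaks, which takes the ethoxy group apart. C6-O7 rises to a double bond, which gives formaldehyde. C5-C9 forms, so the methyl carbon C5 ends on C9. C9-N3 drops to a single bond, and C12-N3 rises to a double bond. The nitrogen N3 now bears an ethyl group built from C9 and C5, whereas the ethoxy group of the reactant was built from C6 and C5. C12 stands in the middle of a ketenimine, double-bonded to its methylene on one side and to N3 on the other.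

The two drawings can now be laid side by side. In each reaction one new bond forms, and at the transition state the reacting atoms form a ring of six atoms. Each reaction loses one bond between carbons and one bond between carbon and oxygen, and each ends with a carbonyl group that its reactant lacks. In the first reaction a hydrogen ends on a different ring carbon, and the bond that forms joins carbon to hydrogen. In the second reaction a methyl carbon ends on a different chain carbon, and the bond that forms joins carbon to carbon. Three bonds break in the first reaction and two in the second. The two differ in much else as well: a ring against an open chain, a hydroxyl group in the first reaction, a nitrogen atom in the second. The hydrogens of the second reaction's reactant all sit on carbon, and those of the first reaction's reactant sit on carbon apart from the one on the hydroxyl oxygen. Across the two drawings, one or more of the bonds that form or break in the first reaction end at a hydrogen atom, in the second reaction none does; both start from one molecule and end as more than one; the two are paired because their electronic barriers lie within 5.0 kcal/mol, their heavy atoms within three, they share no molecule and are not of one class.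

The level is ωB97M-V/def2-TZVP on geometries from B3LYP-D3(BJ)/def2-SVP in the gas phase throughout; each barrier is counted from the minimum at the reactant end of the path. A frequency calculation at B3LYP-D3(BJ)/def2-SVP gives the zero-point and thermal terms; the temperature is 298.15 K.

The barrier of the first reaction, kind by kind, in kcal/mol: 91.4 (electronic energy), 85.3 (with zero-point energy), 85.8 (enthalpy), 85.2 (free energy, harmonic, 1 atm), 85.0 (free energy, low modes after Grimme, 1 M).

The barrier of the second reaction, kind by kind, in kcal/mol: 91.0 (electronic energy), 88.4 (with zero-point energy), 88.2 (enthalpy), 89.1 (free energy, harmonic, 1 atm), 88.9 (free energy, low modes after Grimme, 1 M).

A move of the standard state from 1 atm to 1 M changes neither free-energy barrier: one species goes in and one saddle point comes out in each reaction. The low modes' treatment after Grimme moves the first reaction's barrier by -0.2 and the second's by -0.2 kcal/mol in the last step, apart from the standard state.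

In electronic energy the two barriers lie within 1.0 kcal/mol of each other; in free energy (low modes after Grimme, 1 M) the second reaction's is the higher by 3.9 kcal/mol. Step by step, the first reaction's barrier less the second's changes by -3.5 with zero-point energy, by +0.7 on the way to enthalpy, by -1.5 on the way to free energy and by 0.0 kcal/mol in the last step: together -4.3 kcal/mol, from +0.4 kcal/mol in electronic energy to -3.9 kcal/mol in free energy (low modes after Grimme, 1 M); a plus raises the first reaction's barrier against the second's. No other step moves the gap as far as zero-point energy does; among pairs of this kind (a hydrogen at the changing bonds in one reaction alone; both from one molecule to more than one) chosen as this one is, computed alike, in which one step leads at all, it is that step in 81 of every 100; zero-point energy and the step to enthalpy pull against each other. Zero-point energy shifts the first reaction's barrier by -6.1 and the second reaction's by -2.6 kcal/mol; the lower of the two steps is the first reaction's.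

C16-H16 breaks at the ring methylene C16, which stands between C13 and C10 in the tetrahydrofuran ring as drawn. Counted off the drawings, the first reaction has ten bonds to hydrogen at its start and the second nine. Above 2,500 cm-1 the first reaction has ten modes in the reactant and nine at the saddle point, the second nine and nine; in both the first count equals the number of bonds to hydrogen atoms; C16-H16, the one bond to hydrogen that breaks in the first reaction, stands beside one such mode that is missing at its saddle point; the second reaction has no bond to hydrogen that breaks and keeps every such mode. Of the two zero-point steps the modes above 2,500 cm-1 give -3.9 in the first reaction and +0.2 kcal/mol in the second, the lower in the first reaction; all other modes together give -2.2 in the first and -2.8 kcal/mol in the second. The zero-point step is the lower where a hydrogen is among the atoms whose bonds form or break, as in 82 of 100 pairs of this kind; here every pair of the kind is counted, whichever step leads, and only the two zero-point steps are compared. The modes above 2,500 cm-1 are the stretches of the bonds to hydrogen; in the first reaction the hydrogen whose bond breaks has no such stretch at the saddle point, and that stretch's zero-point energy comes off the barrier; the modes above 2,500 cm-1 put 4.1 kcal/mol between the two zero-point steps, and all other modes together close 0.6 kcal/mol of that gap again.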